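`CC[S@:3](=O)[O:7][CH2:5][C:8]#[C:4]c1ccc(F)cc1`

The ring in which the bonds change has five atoms at the transition state, S3, O7, C5, C8 and C4, and it belongs to the reaction `CC[S@:3](=O)[O:7][CH2:5][C:8]#[C:4]c1ccc(F)cc1>>CC[S:3](=O)(=[O:7])[C:4](c1ccc(F)cc1)=[C:8]=[CH2:5]`. The step drawn here, read from left to right, is a [2,3] rearrangement of a propargyl sulfinate to an allenyl sulfone. In the reactant, S3 carries an ethyl group and a second oxygen, and O7 links it to the methylene carbon C5. C5 is joined to C8, C8 is triply bonded to C4, and C4 bears the para-fluorophenyl group. Reading across the arrow, C4-S3 forms and C5-O7 breaks. C8-C5 rises to a double bond, and O7-S3 rises to a double bond. C4-C8, a triple bond on the left, is drawn as a double bond on the right, and C8 stands at the centre of the allene.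

How long are the forming and breaking bonds at the saddle point? The optimised structure has 2.34 Å for C4-S3 and 1.91 Å for C5-O7 at the transition state. The ends of the path supply the reference values, with C5-O7 measuring 1.43 Å at the reactant end of the path and C4-S3 measuring 1.83 Å at the product end of the path. The bond orders are of Wiberg's kind, in the IAO basis and the charges are IAO charges, at B3LYP-D3(BJ)/def2-SVP. How far has each of the two bonds come? The saddle point shows a bond order of 0.29 for C4-S3 at the transition state and a bond order of 0.46 for C5-O7. C4-S3 has made 40% of its change in bond order, and C5-O7 has made 51% of its change in bond order. On average the two forming and breaking bonds stand at 46% of their change in bond order. What of the other bonds in the ring? The carbon chain has a bond order of 1.41 for C8-C5 and a bond order of 2.25 for C4-C8, and the link between oxygen and sulfur has a bond order of 0.99 for O7-S3. Where between reactant and product does this structure lie? The saddle point is central, and along the path the bonds change in one stage.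

What happens to the charges on the atoms of the ring? The sulfur atom has 1.22 e on S3 at the reactant end of the path and 1.46 e on S3 at the transition state. The oxygen that moves its allegiance has -0.57 e on O7 at the reactant end of the path and -0.72 e on O7 at the transition state. At the carbon ends of the chain, the calculation has -0.01 e on C4 at the reactant end of the path and -0.05 e on C4 at the transition state. The methylene carbon has -0.05 e on C5 at the reactant end of the path and -0.10 e on C5 at the transition state.

How high is the climb to the saddle point, and where does the step end? Here unless something else is named, an energy here is an electronic energy at ωB97M-V/def2-TZVP on geometries from B3LYP-D3(BJ)/def2-SVP in the gas phase and a barrier is counted from the minimum at the reactant end of the path. The calculation gives a barrier of 32.4 kcal/mol at ωB97M-V/def2-TZVP//B3LYP-D3(BJ)/def2-SVP in the gas phase, in electronic energy, above the minimum at the reactant end of the path. For the end of the step, the computed value is a -11.9 kcal/mol reaction energy at ωB97M-V/def2-TZVP//B3LYP-D3(BJ)/def2-SVP in the gas phase, in electronic energy, between the minima at the two ends of the path.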